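Which of the two cycloaddition paths from one dipole and one alkene, exo or endo, has the lower barrier, and by what gap?

The dipole is `C[N+:6](=[CH2:4])[CH2-:3]`. Its middle atom, the nitrogen N6, carries a methyl group and is flanked by two unsubstituted methylene ends, C4 and C3; N6 is drawn double-bonded to C4 with a positive charge, and C3 is drawn with a negative one. The alkene is `C/[CH:8]=[CH:1]\C1CCC1`. Its carbon C8 carries a methyl group, its carbon C1 carries a cyclobutyl ring, each of the two also carries one hydrogen, and the two groups stand cis across C8-C1.

Written out, the reaction is `C[N+:6](=[CH2:4])[CH2-:3].C/[CH:8]=[CH:1]\C1CCC1>>C[N:6]1[CH2:4][C@@H:8](C)[C@@H:1](C2CCC2)[CH2:3]1`. Two bonds form, C4-C8 and C3-C1, while C8-C1 drops to a single bond and C4-N6 drops to a single bond. The product ring has five atoms: N6, C4, C8, C1 and C3. Both paths make these same bonds and go by different names: the exo path leads to `C[C@@H]1CN(C)C[C@@H]1C1CCC1`, the endo path to `C[C@H]1CN(C)C[C@H]1C1CCC1`. These two drawings are mirror images, and the hand shown is arbitrary, as each path gives both enantiomers.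

The forecaster reasoned that neither molecule offered a conjugated group to the other. It thought that the space taken by the groups would alone set the two paths apart. The forecaster pictured the alkene's methyl and cyclobutyl groups leaning toward the nitrogen methyl on the endo path, and it reasoned that this would cost energy. It expected that on the exo path these groups would point into open space. The forecaster expected that the exo path would have the lower barrier. It guessed a figure for the gap as well.

Unless the sentence names something else, read every energy as electronic energy at ωB97M-V/def2-TZVP on geometries from B3LYP-D3(BJ)/def2-SVP in the gas phase and every barrier as measured from the separated molecules. The blind forecast that the exo path would have the lower barrier holds: the barrier in electronic energy above the separated molecules at ωB97M-V/def2-TZVP//B3LYP-D3(BJ)/def2-SVP in the gas phase on the exo path, -0.2 kcal/mol, is lower than that on the endo path, 1.4 kcal/mol. On the size of the gap, the blind forecast of 1.2 kcal/mol for the gap by which the exo path would lie below the other, both barriers taken in electronic energy above the separated molecules at ωB97M-V/def2-TZVP//B3LYP-D3(BJ)/def2-SVP in the gas phase, came out 0.4 kcal/mol too small, which counts as a hit.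

Next come the transition states, where the reacting atoms form a ring of five atoms on either path. By bond order is meant the Wiberg bond order in the IAO basis, at B3LYP-D3(BJ)/def2-SVP. The exo saddle point shows lengths of 2.51 Å for C4-C8 and 2.51 Å for C3-C1 at the exo transition state, and C4-C8 and C3-C1 are about equally far along at the exo transition state. The endo saddle point has lengths of 2.46 Å for C4-C8 and 2.50 Å for C3-C1 at the endo transition state, and C4-C8 and C3-C1 are about equally far along at the endo transition state.

Setting the two paths against each other, the exo path is favoured over the endo path, of the paths computed, and the barrier in electronic energy above the separated molecules at ωB97M-V/def2-TZVP//B3LYP-D3(BJ)/def2-SVP in the gas phase of the exo path lies 1.6 kcal/mol below that of the endo path.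

What differs between the two saddle points? One distance does: C4-C8 at the exo transition state, 2.51 Å, is longer than that bond at the endo transition state, 2.46 Å. For the remaining measures, the two paths are about the same in the C3-C1 distance, the mean share of their change in bond order that the two forming bonds have made and the synchronicity, all at the transition state. The transition state is early in both paths.

For the two products, the reaction energy in electronic energy between the separate, relaxed molecules of the two sides at ωB97M-V/def2-TZVP//B3LYP-D3(BJ)/def2-SVP in the gas phase on the endo path, -72.6 kcal/mol, and that on the exo path, -72.5 kcal/mol, are about the same. The small gap between these mirror images can only come from the conformers computed. A second pair of barriers stands beside these: the barrier in electronic energy above the separated molecules at B3LYP-D3(BJ)/def2-SVP in the gas phase on the endo path, -2.1 kcal/mol, and that on the exo path, -3.0 kcal/mol, are about the same.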